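Before any number is quoted, what has to happen to the atoms? In `CC(=O)/[CH:1]=[CH:7]/[CH2:5][CH2:6]/[CH:3]=[CH:4]/C` the single bond C6-C5 breaks, and a new bond C4-C1 forms between two carbons that stand at the outer ends of the two double bonds. C4-C3 drops to a single bond and so does C7-C1. C3-C6 rises to a double bond, and C5-C7 rises to a double bond as well. The product is `CC(=O)[C@@H:1]([C@@H:4](C)[CH:3]=[CH2:6])[CH:7]=[CH2:5]`, in which C1 carries the acetyl group and C4 the methyl group. The six reacting atoms close a ring of six at the transition state, and the optimised saddle point has it as a boat, with the acetyl carbonyl group s-cis to the reacting double bond beside it.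

How high is this saddle point, and in which sense of the word high? A convention has to be fixed before that can be asked: what follows is electronic energy at ωB97M-V/def2-TZVP on geometries from B3LYP-D3(BJ)/def2-SVP in the gas phase wherever nothing else is named, with each barrier counted from the reactant at its lowest located minimum. On that footing the calculation finds a 46.7 kcal/mol barrier in electronic energy above the reactant at its lowest located minimum at ωB97M-V/def2-TZVP//B3LYP-D3(BJ)/def2-SVP in the gas phase.

Is that the figure a reader means by the barrier? The bare electronic energy treats the nuclei as points at rest. Zero-point energy is the vibrational energy that a molecule keeps even in its lowest vibrational state. What does it do here? In the computed frequencies, going from electronic energy to electronic energy with zero-point energy at B3LYP-D3(BJ)/def2-SVP in the gas phase lowers the barrier, counted from the reactant at its lowest located minimum, by 1.5 kcal/mol. The saddle point then stands as a 45.1 kcal/mol barrier in electronic energy with zero-point energy above the reactant at its lowest located minimum at ωB97M-V/def2-TZVP//B3LYP-D3(BJ)/def2-SVP in the gas phase.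

What do the thermal terms add? As for the enthalpy, going from electronic energy to enthalpy at B3LYP-D3(BJ)/def2-SVP in the gas phase lowers the barrier, counted from the reactant at its lowest located minimum, by 2.0 kcal/mol, and the climb comes out as a 44.7 kcal/mol barrier in enthalpy above the reactant at its lowest located minimum at ωB97M-V/def2-TZVP//B3LYP-D3(BJ)/def2-SVP in the gas phase.

And the free energy? Here going from electronic energy to free energy (harmonic, 1 atm) at B3LYP-D3(BJ)/def2-SVP in the gas phase moves the barrier, counted from the reactant at its lowest located minimum, by 0.4 kcal/mol, which counts as about the same. The corresponding figure is a 47.0 kcal/mol barrier in free energy (harmonic, 1 atm) above the reactant at its lowest located minimum at ωB97M-V/def2-TZVP//B3LYP-D3(BJ)/def2-SVP in the gas phase.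

Does the handling of the low modes matter? With that treatment the same saddle point shows a 46.3 kcal/mol barrier in free energy (low modes after Grimme, 1 atm) above the reactant at its lowest located minimum at ωB97M-V/def2-TZVP//B3LYP-D3(BJ)/def2-SVP in the gas phase.

Which standard state is meant? For the other one, the harmonic treatment yields a 47.0 kcal/mol barrier in free energy (harmonic, 1 M) above the reactant at its lowest located minimum at ωB97M-V/def2-TZVP//B3LYP-D3(BJ)/def2-SVP in the gas phase.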